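A: Start with the drawn reactant, `O=[N+]([O-])[c:2]1[c:5]([O:10][CH2:11][CH:1]=[CH2:9])[cH:12][cH:8][cH:3][cH:4]1`. An allyl group hangs on the ether oxygen O10 through C11. The ring carbon C5 carries that oxygen, and its two ring neighbours are C2 with the nitro group and C12 with a hydrogen.

B: What has to change to reach `O=[N+]([O-])[C:2]1=[CH:4][CH:3]=[CH:8][C@@H:12]([CH2:9][CH:1]=[CH2:11])[C:5]1=[O:10]`?

A: C12-C9 forms and O10-C11 breaks. C5-O10 rises to a double bond, and C11-C1 rises to a double bond, while C1-C9 drops to a single bond. Six of the labelled atoms form the ring of a chair transition state.

B: What would one say about the barrier from the structures alone?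

A: The forecaster reasoned that the benzene ring should make the shift dearer than in an open-chain allyl vinyl ether. It thought that part of the ring's special stabilization would already be gone at the saddle point. The nitro group was expected to pull in opposing directions, so its net effect on the barrier should be slight.

B: And the reaction energy?

A: The forecaster argued that the new carbon-carbon bond and the new carbonyl should pay for the lost carbon-oxygen bond. It reasoned that the loss of the ring's stabilization would cancel this gain. The nitro group next to the enone was expected to tip the product slightly below the reactant.

B: Fix the convention.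

A: Here, energies are given in electronic energy at ωB97M-V/def2-TZVP//B3LYP-D3(BJ)/def2-SVP in the gas phase, unless something else is named, and a barrier is counted from the reactant at its lowest located minimum. For this saddle point the calculation finds a 39.8 kcal/mol barrier in electronic energy above the reactant at its lowest located minimum at ωB97M-V/def2-TZVP//B3LYP-D3(BJ)/def2-SVP in the gas phase.

B: On the height, then?

A: The blind forecast of 33.0 kcal/mol for the barrier in electronic energy above the reactant at its lowest located minimum at ωB97M-V/def2-TZVP//B3LYP-D3(BJ)/def2-SVP in the gas phase lies 6.8 kcal/mol under the calculated value.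

B: Where does the dienone sit?

A: The computed result is a reaction energy of 11.0 kcal/mol in electronic energy between the separate, relaxed molecules of the two sides at ωB97M-V/def2-TZVP//B3LYP-D3(BJ)/def2-SVP in the gas phase. Concerning that quantity, the blind forecast of -3.0 kcal/mol for the reaction energy in electronic energy between the separate, relaxed molecules of the two sides at ωB97M-V/def2-TZVP//B3LYP-D3(BJ)/def2-SVP in the gas phase lies 14.0 kcal/mol under the calculated value.

B: Is there another starting point for the count?

A: Yes, the path's own end, which yields a 38.7 kcal/mol barrier in electronic energy above the minimum at the reactant end of the path at ωB97M-V/def2-TZVP//B3LYP-D3(BJ)/def2-SVP in the gas phase.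

B: And other levels on the same geometries?

A: Side by side, with the saddle point and the minima on both sides kept as optimised at B3LYP-D3(BJ)/def2-SVP, the barrier in electronic energy above the reactant at its lowest located minimum in the gas phase comes to 34.3 kcal/mol at B3LYP-D3(BJ)/def2-SVP, 37.5 kcal/mol at PBE0-D3(BJ)/def2-SVP, 35.1 kcal/mol at PBE0-D3(BJ)/def2-TZVP, 42.0 kcal/mol at ωB97X-D/def2-SVP and 39.8 kcal/mol at ωB97M-V/def2-TZVP.

B: Shifts against the geometry's own level?

A: In electronic energy in the gas phase, the change from B3LYP-D3(BJ)/def2-SVP to PBE0-D3(BJ)/def2-SVP//B3LYP-D3(BJ)/def2-SVP raises the barrier, counted from the reactant at its lowest located minimum, by 3.1 kcal/mol. Next, in electronic energy in the gas phase, the change from B3LYP-D3(BJ)/def2-SVP to ωB97X-D/def2-SVP//B3LYP-D3(BJ)/def2-SVP raises the barrier, counted from the reactant at its lowest located minimum, by 7.7 kcal/mol.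

B: Finally the media.

A: For acetonitrile, going from the gas phase to the SMD (solvation model based on density) continuum model of acetonitrile at B3LYP-D3(BJ)/def2-SVP, in electronic energy, lowers the barrier, counted from the reactant at its lowest located minimum, by 3.0 kcal/mol. For toluene, going from the gas phase to the SMD (solvation model based on density) continuum model of toluene at B3LYP-D3(BJ)/def2-SVP, in electronic energy, lowers the barrier, counted from the reactant at its lowest located minimum, by 1.5 kcal/mol.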